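Let us begin with what the two paths share. They start from the same pair of molecules: the diene `c1ccc([C:3]([CH:6]=[CH2:1])=[CH2:4])cc1` and the alkyne `O=[N+]([O-])[C:9]#[C:5]C(F)(F)F`. Read the labels with me. C1 and C4 are the two methylene ends of the diene, C6 is the carbon next to C1, and C3 carries the phenyl group and stands between C6 and C4. In the alkyne, C9 carries the nitro group and C5 carries the trifluoromethyl group. Two bonds form on each path, each from a diene end to an alkyne carbon. Each product is a ring of six carbons. The changes inside the diene are shared as well: C6-C3 rises to a double bond, and C1-C6 and C3-C4 drop to single bonds. The bond C9-C5, drawn triple in the alkyne, is drawn double in both products. At the transition state of either path, the reacting atoms form a ring of six atoms.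

Where, then, is the fork? It lies in which end meets which alkyne carbon. The para path joins C1 to C9 and C4 to C5: `c1ccc([C:3]([CH:6]=[CH2:1])=[CH2:4])cc1.O=[N+]([O-])[C:9]#[C:5]C(F)(F)F>>O=[N+]([O-])[C:9]1=[C:5](C(F)(F)F)[CH2:4][C:3](c2ccccc2)=[CH:6][CH2:1]1`. The meta path joins C1 to C5 and C4 to C9: `c1ccc([C:3]([CH:6]=[CH2:1])=[CH2:4])cc1.O=[N+]([O-])[C:9]#[C:5]C(F)(F)F>>O=[N+]([O-])[C:9]1=[C:5](C(F)(F)F)[CH2:1][CH:6]=[C:3](c2ccccc2)[CH2:4]1`. Look at the neighbour of C3 in each product: C4 is bonded to C5 on the para path and to C9 on the meta path.

That leaves you three questions. How far has each new bond come at its transition state? How high does each barrier stand? Where do the two transition states differ?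

Take the para path. The bond orders are of Wiberg's kind, in the IAO basis and the charges are IAO charges, at B3LYP-D3(BJ)/def2-SVP. How far have its two new bonds come? C1-C9 has covered 13% of the way to its product bond order at the para transition state, and C4-C5 has covered 26% of the way to its product bond order. Now put the same question to the meta path. C1-C5 has covered 19% of the way to its product bond order at the meta transition state, and C4-C9 has covered 20% of the way to its product bond order.

Now the heights of the two transition states. What follows is electronic energy at ωB97M-V/def2-TZVP on geometries from B3LYP-D3(BJ)/def2-SVP in the gas phase, with each barrier counted from the separated molecules, wherever nothing else is named. Set beside each other, the barrier in electronic energy above the separated molecules at ωB97M-V/def2-TZVP//B3LYP-D3(BJ)/def2-SVP in the gas phase on the meta path, 6.3 kcal/mol, and that on the para path, 6.6 kcal/mol, are about the same. What gap does that leave? The barrier in electronic energy above the separated molecules at ωB97M-V/def2-TZVP//B3LYP-D3(BJ)/def2-SVP in the gas phase of the para path and that of the meta path lie 0.3 kcal/mol apart, which counts as about the same. And the verdict on the two paths? The meta path and the para path lie too close to name a winner.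

What can you say about the transition states themselves? Start with their place on the road from the molecules to the products: the transition state is early in both paths. What about the balance between the two new bonds? At the meta transition state, C4-C9 and C1-C5 are about equally far along. Next, the diene ends: the two paths are about the same in the charge on C1 and the charge on C4, all at the transition state. The alkyne carbons carry charge too, and here the calculation places -0.09 e on C5 at the meta transition state and 0.02 e on C9. For the para path, the same two atoms have -0.08 e on C5 at the para transition state and 0.02 e on C9.

And the two products? The reaction energy in electronic energy between the separate, relaxed molecules of the two sides at ωB97M-V/def2-TZVP//B3LYP-D3(BJ)/def2-SVP in the gas phase on the meta path, -87.6 kcal/mol, and that on the para path, -87.3 kcal/mol, are about the same. Take one last look at the two transition states, now with the method that gave the geometries: the barrier in electronic energy above the separated molecules at B3LYP-D3(BJ)/def2-SVP in the gas phase on the meta path, -0.1 kcal/mol, and that on the para path, 0.3 kcal/mol, are about the same.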